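In the diene `C/[CH:2]=[CH:7]/[CH:5]=[CH:1]/Cl`, a chlorine atom sits on the terminal carbon C1 and a methyl group on the other terminus, C2; C7 and C5 are the two inner carbons. In the alkene `O=C(C(F)(F)F)[CH:6]=[CH2:9]`, C6 carries the trifluoroacetyl group and C9 is an unsubstituted methylene end. The product `C[C@H:2]1[CH:7]=[CH:5][C@@H:1](Cl)[C@H:6](C(=O)C(F)(F)F)[CH2:9]1` is a cyclohexene. Two bonds form: C2-C9 is a new bond, and C1-C6 is a new bond. C2-C7 drops to a single bond, C5-C1 drops to a single bond, C9-C6 drops to a single bond, and C7-C5 rises to a double bond. At the transition state the reacting atoms form a ring of six atoms, the diene is s-cis and the approach is exo. How high is this saddle point, and from which zero is the height counted? A convention comes before any energy: unless something else is named, an energy here is an electronic energy at ωB97M-V/def2-TZVP on geometries from B3LYP-D3(BJ)/def2-SVP in the gas phase, and a barrier is counted from the separated molecules. Under that convention the calculation gives a barrier of 15.1 kcal/mol in electronic energy above the separated molecules at ωB97M-V/def2-TZVP//B3LYP-D3(BJ)/def2-SVP in the gas phase. Is there a second starting point for two molecules that meet? The same saddle point also shows a barrier of 16.1 kcal/mol in electronic energy above the complex of the two partners at ωB97M-V/def2-TZVP//B3LYP-D3(BJ)/def2-SVP in the gas phase. How far apart do the two zeros lie at the level of the geometries? There, counted from the complex of the two partners the barrier in electronic energy at B3LYP-D3(BJ)/def2-SVP in the gas phase is 4.3 kcal/mol higher than counted from the separated molecules. The depth of the complex is no sharp number here: in a double-zeta basis close partners borrow each other's basis functions, and that lowers both the complex and the transition state by a few kcal/mol against the separated molecules. What do other levels make of the same geometries? Side by side, with the saddle point and the minima on both sides kept as optimised at B3LYP-D3(BJ)/def2-SVP, the barrier in electronic energy above the separated molecules in the gas phase comes to 6.8 kcal/mol at B3LYP-D3(BJ)/def2-SVP, 11.6 kcal/mol at M06-2X/6-311+G(d,p), 13.9 kcal/mol at M06-2X/def2-TZVP, 11.7 kcal/mol at ωB97X-D/def2-SVP and 15.1 kcal/mol at ωB97M-V/def2-TZVP. Each level can be set against the geometry's own. For one of them, going from B3LYP-D3(BJ)/def2-SVP to M06-2X/6-311+G(d,p)//B3LYP-D3(BJ)/def2-SVP, in electronic energy in the gas phase, raises the barrier, counted from the separated molecules, by 4.8 kcal/mol. With the other basis set on the same functional, going from B3LYP-D3(BJ)/def2-SVP to M06-2X/def2-TZVP//B3LYP-D3(BJ)/def2-SVP, in electronic energy in the gas phase, raises the barrier, counted from the separated molecules, by 7.1 kcal/mol. As a third case, going from B3LYP-D3(BJ)/def2-SVP to ωB97X-D/def2-SVP//B3LYP-D3(BJ)/def2-SVP, in electronic energy in the gas phase, raises the barrier, counted from the separated molecules, by 4.9 kcal/mol. What does a continuum around the molecules do to the barrier? For one model of acetonitrile, going from the gas phase to a conductor-like polarizable continuum model of acetonitrile at B3LYP-D3(BJ)/def2-SVP, in electronic energy, moves the barrier, counted from the separated molecules, by 0.1 kcal/mol, which counts as about the same. For the second model of that solvent, going from the gas phase to the SMD (solvation model based on density) continuum model of acetonitrile at B3LYP-D3(BJ)/def2-SVP, in electronic energy, moves the barrier, counted from the separated molecules, by 0.1 kcal/mol, which counts as about the same. Turning to toluene, going from the gas phase to a conductor-like polarizable continuum model of toluene at B3LYP-D3(BJ)/def2-SVP, in electronic energy, moves the barrier, counted from the separated molecules, by 0.0 kcal/mol, which counts as about the same. Finally, going from the gas phase to the SMD (solvation model based on density) continuum model of toluene at B3LYP-D3(BJ)/def2-SVP, in electronic energy, moves the barrier, counted from the separated molecules, by 0.4 kcal/mol, which counts as about the same.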